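A: The bonds first, in `F[C+]([CH:3]=[CH2:2])[C:1](Cl)=[CH2:5]>>FC1=[C:1](Cl)[CH2:5][CH2:2][CH+:3]1`: C2-C5 has to be made, between the two methylene ends, and no bond breaks outright. C2-C3 drops to a single bond, C1-C5 drops to a single bond, and the bond between C1 and the carbon that bears fluorine rises to a double bond.

B: And the formal charge?

A: As drawn, it stands on the carbon that bears fluorine on the left and on C3 on the right. The product holds a five-membered ring. As drawn, from left to right, this step is a 4 pi electrocyclic ring closure of a pentadienyl cation.

B: How high is the saddle point of this step, then? Is that one number, or does it depend on what is counted and from where?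

A: Let us fix the convention. Energies are given in electronic energy at ωB97M-V/def2-TZVP//B3LYP-D3(BJ)/def2-SVP in the gas phase, unless something else is named, and a barrier is counted from the reactant at its lowest located minimum. The calculation gives a barrier of 13.2 kcal/mol in electronic energy above the reactant at its lowest located minimum at ωB97M-V/def2-TZVP//B3LYP-D3(BJ)/def2-SVP in the gas phase.

B: What comes on top of the bare electronic energy?

A: Start with zero-point energy. Zero-point energy is the vibrational energy that a molecule retains even in its ground state. With that term included, the step has a barrier of 12.8 kcal/mol in electronic energy with zero-point energy above the reactant at its lowest located minimum at ωB97M-V/def2-TZVP//B3LYP-D3(BJ)/def2-SVP in the gas phase.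

B: And with the method of the geometries alone?

A: Going from electronic energy to electronic energy with zero-point energy at B3LYP-D3(BJ)/def2-SVP in the gas phase moves the barrier, counted from the reactant at its lowest located minimum, by 0.4 kcal/mol, which counts as about the same.

B: Enthalpy?

A: In enthalpy the step has a barrier of 12.2 kcal/mol in enthalpy above the reactant at its lowest located minimum at ωB97M-V/def2-TZVP//B3LYP-D3(BJ)/def2-SVP in the gas phase.

B: And the next term?

A: The harmonic treatment yields a barrier of 13.6 kcal/mol in free energy (harmonic, 1 atm) above the reactant at its lowest located minimum at ωB97M-V/def2-TZVP//B3LYP-D3(BJ)/def2-SVP in the gas phase. Treating the low modes after Grimme yields a barrier of 13.5 kcal/mol in free energy (low modes after Grimme, 1 atm) above the reactant at its lowest located minimum at ωB97M-V/def2-TZVP//B3LYP-D3(BJ)/def2-SVP in the gas phase.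

B: How do those two look with the method of the geometries?

A: Going from electronic energy to free energy (harmonic, 1 atm) at B3LYP-D3(BJ)/def2-SVP in the gas phase moves the barrier, counted from the reactant at its lowest located minimum, by 0.4 kcal/mol, which counts as about the same. For the low modes, going from electronic energy to free energy (low modes after Grimme, 1 atm) at B3LYP-D3(BJ)/def2-SVP in the gas phase moves the barrier, counted from the reactant at its lowest located minimum, by 0.3 kcal/mol, which counts as about the same.

B: The standard state is the last switch. What happens when it changes?

A: The harmonic treatment then has a barrier of 13.6 kcal/mol in free energy (harmonic, 1 M) above the reactant at its lowest located minimum at ωB97M-V/def2-TZVP//B3LYP-D3(BJ)/def2-SVP in the gas phase. The treatment after Grimme has a barrier of 13.5 kcal/mol in free energy (low modes after Grimme, 1 M) above the reactant at its lowest located minimum at ωB97M-V/def2-TZVP//B3LYP-D3(BJ)/def2-SVP in the gas phase.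

B: All of these start from the reactant at its lowest located minimum. What other starting point does the path offer?

A: The minimum at the reactant end of the path itself. Counted from there, the step has a barrier of 8.7 kcal/mol in electronic energy above the minimum at the reactant end of the path at ωB97M-V/def2-TZVP//B3LYP-D3(BJ)/def2-SVP in the gas phase.

B: And where does the step lead?

A: The step has a reaction energy of -26.4 kcal/mol in electronic energy between the minima at the two ends of the path at ωB97M-V/def2-TZVP//B3LYP-D3(BJ)/def2-SVP in the gas phase. The same step has a reaction energy of -24.8 kcal/mol in electronic energy between the minima at the two ends of the path at B3LYP-D3(BJ)/def2-SVP in the gas phase.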